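The bonds to be made and broken in `COC[C:8]1=[C:5](C(C)(C)C)[O:9][C:10](=[O:7])[C:6]1=[O:4]>>COC[C:8]([C:5](C(C)(C)C)=[O:9])=[C:6]=[O:4].[C-:10]#[O+:7]`: two break, O9-C10 and C10-C6, and no new bond forms between atoms that start apart. Everything else is a change of bond order along the atoms that stay joined.

Begin with the reactant as drawn, `COC[C:8]1=[C:5](C(C)(C)C)[O:9][C:10](=[O:7])[C:6]1=[O:4]`. It is a five-membered ring of C8, C5, O9, C10 and C6, and O9 is the one ring oxygen. C5 carries the tert-butyl group, C8 carries the methoxymethyl group, and the ring double bond joins C8 and C5. C10 and C6 are neighbouring carbonyl carbons, C10 with O7 and C6 with O4. So C10 stands between O9 and C6, and those are the two ring bonds that have to go.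

Cut both and C10 leaves the ring with O7 as its one partner. That pair is `[C-:10]#[O+:7]`, carbon monoxide, drawn with a triple bond, a minus on C10 and a plus on O7. The remainder is an open chain, `COC[C:8](=[C:6]=[O:4])[C:5](=[O:9])C(C)(C)C`, running O9, C5, C8, C6, O4. Walk along it. O9 keeps C5 as its one partner, and O9-C5 rises to a double bond. That makes a ketone, with the tert-butyl group on C5. C8-C5 drops to a single bond. C6 has lost C10, and C6-C8 rises to a double bond. C6 is drawn doubly bonded to O4 on both sides of the arrow, so it ends with two double bonds, one to C8 and one to O4: a ketene. C8 now holds the ketene carbon C6, the ketone carbon C5 and the methoxymethyl group. The ring is gone: one molecule goes in and two come out.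

How high is the saddle point between this ring and the two products?

No structure was relaxed in a solvent: each number there rests on single points at the gas-phase geometries and is set against the gas phase; energies are electronic, at B3LYP-D3(BJ)/def2-SVP, the barrier counted from the minimum at the reactant end of the path; 0.5 kcal/mol or less counts as about the same. The calculation finds a barrier of 34.4 kcal/mol in the gas phase for this ring opening. For acetonitrile, the conductor-like model raises the barrier by 3.0 kcal/mol; SMD raises it by 4.2 kcal/mol. For toluene, the conductor-like model raises the barrier by 1.7 kcal/mol; SMD raises it by 2.7 kcal/mol. Acetonitrile leaves the barrier 1.3 kcal/mol above where toluene leaves it, both in the conductor-like model. By charge is meant the IAO charge. The labelled atoms are the ring atoms C8, C5, O9, C10 and C6 as drawn, plus O7 on C10 and O4 on C6: O9-C10 and C10-C6 break, O9-C5 and C6-C8 rise to double bonds, C8-C5 drops to a single bond, and C10-O7 ends as the triple bond of carbon monoxide. At the transition state the labelled atoms bear about as much charge, signs aside, as at the reactant end of the path. Of every 100 steps computed alike whose labelled atoms bear about as much charge, signs aside, at the transition state, acetonitrile in the conductor-like model lowers the barrier in 46, leaves it about the same in 36 and raises it in 18: this step is one of the 18 with the higher barrier; in SMD acetonitrile raises this step's barrier.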